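`C1CC[CH:4]=[N+:2]([O-:8])C1.COC(=O)[C:9]#[N:1]`

Look at the ring of five atoms in which the bonds change, C4, N2, O8, C9 and N1, and you have the whole step in front of you: `C1CC[CH:4]=[N+:2]([O-:8])C1.COC(=O)[C:9]#[N:1]>>COC(=O)[C:9]1=[N:1][C@@H:4]2CCCC[N:2]2[O:8]1`. The step drawn here, read from left to right, is a 1,3-dipolar cycloaddition of a nitrone to a nitrile. Read the drawing with me. O8 and C4 are the two ends of the nitrone, joined through N2, and the nitrile offers its triple bond C9-N1. Two bonds form, C4-N1 and O8-C9. C4-N2 drops to a single bond, and N1-C9 is drawn double in the product.

How high is the barrier of this step? In which kind of energy do you state it, and from which zero do you count it? Let us fix a convention: what follows is electronic energy at ωB97M-V/def2-TZVP on geometries from B3LYP-D3(BJ)/def2-SVP in the gas phase wherever nothing else is named, with each barrier counted from the separated molecules. The calculation finds a barrier of 6.2 kcal/mol in electronic energy above the separated molecules at ωB97M-V/def2-TZVP//B3LYP-D3(BJ)/def2-SVP in the gas phase.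

Now walk through the kinds of energy. With zero-point energy included, you have a barrier of 7.5 kcal/mol in electronic energy with zero-point energy above the separated molecules at ωB97M-V/def2-TZVP//B3LYP-D3(BJ)/def2-SVP in the gas phase. Enthalpy comes next, with a barrier of 7.1 kcal/mol in enthalpy above the separated molecules at ωB97M-V/def2-TZVP//B3LYP-D3(BJ)/def2-SVP in the gas phase. The free energy of activation is the gap in free energy between the transition state and its starting point, the quantity that enters a rate constant. For this step you read a barrier of 19.8 kcal/mol in free energy (harmonic, 1 atm) above the separated molecules at ωB97M-V/def2-TZVP//B3LYP-D3(BJ)/def2-SVP in the gas phase. How are the low modes handled? The treatment after Grimme gives a barrier of 21.0 kcal/mol in free energy (low modes after Grimme, 1 atm) above the separated molecules at ωB97M-V/def2-TZVP//B3LYP-D3(BJ)/def2-SVP in the gas phase. Does the standard state count too? The harmonic treatment at the other standard state gives a barrier of 17.9 kcal/mol in free energy (harmonic, 1 M) above the separated molecules at ωB97M-V/def2-TZVP//B3LYP-D3(BJ)/def2-SVP in the gas phase. The Grimme treatment at that standard state comes to a barrier of 19.1 kcal/mol in free energy (low modes after Grimme, 1 M) above the separated molecules at ωB97M-V/def2-TZVP//B3LYP-D3(BJ)/def2-SVP in the gas phase.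

So far every count began at the separated molecules. Yet the two partners also form a complex, and you can count from there. How far apart do these two zeros lie? Counted from the complex of the two partners the barrier in electronic energy at B3LYP-D3(BJ)/def2-SVP in the gas phase is 13.6 kcal/mol higher than counted from the separated molecules. Keep basis-set superposition in mind: with a double-zeta basis, partners that sit close use each other's basis functions, so the complex and the saddle point both come out a few kcal/mol too low relative to the separated molecules. Keep that in mind, and take the complex as your zero now. Here you meet a barrier of 17.4 kcal/mol in electronic energy above the complex of the two partners at ωB97M-V/def2-TZVP//B3LYP-D3(BJ)/def2-SVP in the gas phase. Free energy from this zero gives a barrier of 19.9 kcal/mol in free energy (harmonic, 1 M) above the complex of the two partners at ωB97M-V/def2-TZVP//B3LYP-D3(BJ)/def2-SVP in the gas phase.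

Where does the step lead? The path shows a reaction energy in electronic energy between the minima at the two ends of the path at B3LYP-D3(BJ)/def2-SVP in the gas phase that comes to -13.9 kcal/mol. The step ends on a reaction energy in electronic energy between the minima at the two ends of the path at ωB97M-V/def2-TZVP//B3LYP-D3(BJ)/def2-SVP in the gas phase that comes to -17.5 kcal/mol.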